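A: A thiophene fused to a pyrimidine forms the core. A phenyl ring carrying fluorine and chlorine joins the pyrimidine through an amine nitrogen, and a methylpiperazine joins the thiophene through an amide and a methylene group. Here is the drawing: `c1(F)ccc(Nc2c3c(s[c:4]([NH:2][C:3](=[O:6])[CH2:7][N:5]4CCN(C)CC4)c3)ncn2)cc1Cl`

B: The moving part is C3-N2, between the carbonyl carbon C3 and the nitrogen N2 on thiophene carbon C4. The step is a rotation around the bond from carbon to nitrogen in an N-aryl amide.

A: Which source supplied the energies and structures?

B: The origin of the geometries and energies is OrbMol v2 (a neural network potential).

A: The forecast comes first, then.

B: The forecaster had the structures, the kind of step and a remark on the starting form, and no number. It took the start for the usual extended secondary amide, with H2 turned toward C7 and N5 in a weak contact that still counted in the gas phase. It reasoned that the turn would break the donation of the N2 electrons into the carbonyl, a donation already diluted by the electron-poor fused rings, and it put the barrier beneath that of a simple alkyl amide and near that of an anilide. It added a little for the loss of the contact between H2 and N5 on the way up. At the end it pictured the heteroaryl group pressing on C7 and the piperazine, with the ring turned out of the amide plane, and it placed the end above the start by the intrinsic preference for the extended form plus the lost contact. For the saddle point it judged that C3-N2 would stretch as its partial double bond character went, with N2 pyramidalized.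

A: Now the calculation. OrbMol v2 was fitted to ωB97M-V in def2-TZVPD. How does the path run?

B: The side of O6 is held by C4 at the start and by H2 at the end. At the start the torsion O6-C3-N2-H2 is about 180°, at the saddle point 76°, at the end about 5°. The torsion angle O6-C3-N2-C4 goes from about 0° through -57° at the saddle to about -170°. A turn about C7-C3 comes with the motion. The dihedral angle N5-C7-C3-O6 goes from about 10° at the start to -1° at the saddle and to about 55° at the end. N5 thus starts on the side of O6, away from H2, so the guess of a contact between H2 and N5 did not hold for this conformer. N2-C4 turns as well on the way. C3-N2 goes from 1.38 Å through 1.46 Å in the transition structure to 1.38 Å. On the axis at the saddle point the forecaster offered 1.43 Å, which is 0.03 Å too short. At the start the angle sum at N2 is 360°, at the saddle point about 340°, at the end 360°. At the transition state C3-O6 comes to 1.19 Å; it is 1.21 Å at the start and 1.21 Å at the end. At the transition state both groups on N2 lean toward O6, one on each face of the carbonyl plane. Just one of the two paths over the top was computed.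

A: And the energies?

B: The zero is the starting minimum, in gas-phase electronic energy. The step carries a 12.4 kcal/mol barrier. A single initial conformer lies behind the barrier. The guess for the barrier, 17.0 kcal/mol, turned out 4.6 kcal/mol too high. The end lies 1.2 kcal/mol above the start. That leaves a barrier of 11.2 kcal/mol for the way back. The forecast of 6.0 kcal/mol for the end minus the start was 4.8 kcal/mol too high.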